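The problem as set: an enamine and a hydroxy aldehyde join in `OC[CH:8]=[O:3].C/[CH:1]=[C:4](/C)[NH2:7]>>[H]/[N:7]=[C:4](/C)[CH:1](C)[CH:8](CO)[OH:3]`. How high is the barrier, and how long are C8-C1, O3-H7 and N7-H7 at the transition state? The answer is wanted in the following convention. The saddle point and the energies are the RGD1 data set's: electronic energies at B3LYP-D3/TZVP in the gas phase, each side as the set optimised it, each molecule on its own. The set assigned the saddle point to this reaction with a trained classifier and reports no path followed from it at a DFT level. Bond orders (Wiberg, IAO basis) and IAO charges are ours, at B3LYP-D3(BJ)/def2-SVP on the set's geometries.

Read the drawn structures side by side. In the reactants C8 carries a double bond to O3, C1 is doubly bonded to C4, and N7 sits on C4 and bears H7. In the product C8-C1 is a new bond, O3-H7 is a new bond, and N7-H7 is lost. C1-C4 drops to a single bond, C4-N7 rises to a double bond, and C8-O3 drops to a single bond. The reacting atoms C1, C4, N7, H7, O3 and C8 form a ring of six atoms at the transition state.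

What would one say without a computer? The forecaster reasoned that negative charge must build on O3 and iminium character on N7 before H7 becomes acidic enough to move. It therefore expected the carbon-carbon contact to be short at the saddle point, and it expected H7 to sit mostly on N7 with that bond only slightly stretched. For the energy, the forecaster argued that the compact ring should gain from attractive contacts between the partners, so the barrier should come out small.

Now the geometry of the saddle point, which shows lengths of 2.05 Å for C8-C1 and 1.28 Å for O3-H7 and 1.25 Å for N7-H7 at the transition state. On the carbon-carbon distance: the forecast of 1.95 Å for C8-C1 came out 0.10 Å too short, which counts as a hit. The forecast of 1.06 Å for N7-H7 came out 0.19 Å too short. How far has the hydrogen been handed over? N7-H7 and O3-H7 are about equally far along at the transition state, and the saddle point is central.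

The remaining question is the height. The calculation finds a 24.6 kcal/mol barrier above the separate reactants. As for the energy, the blind forecast of 6.0 kcal/mol for the barrier came out 18.6 kcal/mol too low. For the whole step the computed energies give a reaction energy that comes to -17.9 kcal/mol. The way back faces a reverse barrier of 42.6 kcal/mol above the product.

In short: a barrier of 24.6 kcal/mol above the separate reactants at B3LYP-D3/TZVP; C8-C1 at 2.05 Å and O3-H7 at 1.28 Å and N7-H7 at 1.25 Å at the transition state.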